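`C[N+:9]([C-:1](c1ccccc1)[CH:7]=[CH2:5])=[CH2:2]>>C[N:9]1[C:1](c2ccccc2)=[CH:7][CH2:5][CH2:2]1`

`C[Si](C)(C)[C-:1]([CH:7]=[CH2:5])[N+:9](C)=[CH2:2]>>C[Si](C)(C)[C:1]1=[CH:7][CH2:5][CH2:2][N:9]1C`

Taken from left to right as drawn, the one reaction is a 1,5-electrocyclisation of a C-vinyl azomethine ylide and so is the other.

One group is all that separates the two reactions: a phenyl group in the phenyl member, and a trimethylsilyl group, attached through its silicon, in the trimethylsilyl member. On the left-hand side, each member is an open chain with a negative formal charge on C1 and a positive formal charge on N9. C1 is bonded to N9 and to C7, C7 carries a double bond to the end carbon C5, and N9 carries a double bond to C2. The right-hand side of each member is an uncharged five-membered ring. Its ring atoms run N9, C1, C7, C5, C2 and back to N9. In both members, the right-hand side has one bond that the left-hand side lacks: C2-C5 forms and closes the ring. No bond between these atoms is gone altogether. N9-C2 drops to a single bond, C7-C5 drops to a single bond, and C1-C7 rises to a double bond. Both formal charges are gone. On each side, the changed group stands on C1 itself, an atom whose bonds change. C2 and C5, the two ends of the ring-closing bond, are not neighbours of C1.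

The same structures, optimised at B3LYP-D3(BJ)/def2-SVP, are used for both kinds of energy, and the harmonic frequencies come from that level; what is compared throughout is the reaction energy at B3LYP-D3(BJ)/def2-SVP in the gas phase; either member's reaction energy is a difference between the reactant and the product, each at its lowest located minimum: right-hand side less left-hand side; lower means further towards the negative; at 1.0 kcal/mol or less apart, two reaction energies are too close to call; the conditions behind a free energy are an ideal gas at 1 atm for each molecule, and 298.15 K.

In electronic energy the phenyl member shows a reaction energy of -38.7 kcal/mol, the trimethylsilyl member one of -41.0 kcal/mol; the trimethylsilyl member's reaction energy is the lower of the two, by 2.3 kcal/mol.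

Taken in free energy, the reaction energy is -35.9 kcal/mol in the phenyl member's case and -39.1 kcal/mol in the trimethylsilyl member's; the trimethylsilyl member's reaction energy is the lower of the two, by 3.2 kcal/mol.

Subtracting the phenyl member's reaction energy from the trimethylsilyl member's gives the energy of a formal exchange: the trimethylsilyl member's reaction forwards, the phenyl member's backwards.

Between electronic energy and free energy the shifts in reaction energy are +2.8 kcal/mol for the phenyl member, +1.9 kcal/mol for the trimethylsilyl member; with its sign, the difference is -2.3 kcal/mol before and -3.2 kcal/mol after the change, 0.9 kcal/mol apart.

From 78 reactions of this class 122 pairs were formed and counted: a pair's difference changes by a median of 0.3 kcal/mol, against 2.7 kcal/mol for a reaction energy alone, both as sizes; in eight pairs out of ten the change is 0.9 kcal/mol or less; for the 107 pairs that can be ranked in electronic energy, the ranking in free energy is the same in 100, reversed in none and too close to call in 7; this pair is part of that count.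

Looking ahead to the next pair of this class, no correction is applied: the difference in electronic energy is taken over in free energy, and eight times out of ten that misses by 0.9 kcal/mol or less; of the 107 ranked pairs the ranking survives in 100; one reaction energy alone shifts by 2.7 kcal/mol in the median, at least double the 0.3 kcal/mol of a difference; the accuracy of the harmonic treatment is not what these counts test.

For this pair the rule is off by 0.9 kcal/mol, a miss within the 0.9 kcal/mol that covers eight pairs in ten; and the trimethylsilyl member keeps the lower reaction energy from electronic energy to free energy.

How often such an estimate holds was counted on some computed cases of the class; for further cases it may hold less often.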